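Look at what sits around the silicon and the nitrogen in this reaction: `CC(=O)OC[Si:7](C)(C)[N:5](C)[C:4](C)=[O:1]>>CC(=O)OC[Si:7](C)(C)[O:1]/[C:4](C)=[N:5]/C`. The step drawn here, read from left to right, is a 1,3-shift of a silyl group from nitrogen to oxygen.

Start with the left-hand molecule. What does Si7 carry? Two methyl groups, an acetoxymethyl group, which is a methylene whose oxygen bears an acetyl group, and N5. What does N5 carry? Si7, a methyl group of its own, and C4, with no hydrogen on the nitrogen. And C4? A methyl group and a double bond to O1. You are looking at an amide of acetic acid with a silyl group on its nitrogen.

Now trace the chain of reacting atoms: Si7, N5, C4, O1. Si7 and O1 share no bond in the reactant, and N5 and C4 stand between them. Which bonds have to change? Four of them. Si7-O1 forms. Si7-N5 breaks. N5-C4 rises to a double bond. C4-O1 drops to a single bond. So one bond forms, one breaks, and two change their order.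

What stays as drawn? The acetoxymethyl group and the two methyl groups on silicon all remain on Si7, and the methyl groups on C4 and N5 remain in their places. The ester group at the far end of the molecule has no bond on the list of changes.

What is new on the right? The molecule is a silyl imidate: O1 now bears the silyl group, and N5 bears only C4 and its methyl group.

B3LYP-D3(BJ)/def2-SVP, gas phase, for energies, geometries and harmonic frequencies alike; in this class one molecule passes through the saddle point, and both barriers count from the reactant at its lowest located minimum. Zero-point energy is what a molecule's vibrations keep at absolute zero; a barrier takes in its change from starting point to saddle point. This reaction's barrier: 15.3 kcal/mol in electronic energy, 14.4 kcal/mol with zero-point energy; the correction is -0.9 kcal/mol. Over 104 counted reactions of the class: a median of -0.5 kcal/mol, -0.8 kcal/mol to -0.3 kcal/mol for four in five. A margin of 0.3 kcal/mol around the electronic barrier less 0.5 kcal/mol took in at least four in five of these reactions: keep it for a further reaction. For this reaction the median correction gives 14.8 kcal/mol, the computed barrier 14.4 kcal/mol: a gap of 0.4 kcal/mol, outside the margin.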